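Question: Follow the reaction `FC(F)(F)O[c:3]1nc[cH:8][n:7][n:1]1.CC(C)[C:6]#[CH:2]>>CC(C)[c:6]1[c:3](OC(F)(F)F)nc[cH:8][cH:2]1.[N:7]#[N:1]` along its path and state what happens to its bonds.

Answer: The bonds C3-C6 and C8-C2 have to form, and the bonds C3-N1 and N7-C8 have to break. The ring of `FC(F)(F)O[c:3]1nc[cH:8][n:7][n:1]1` has six atoms. It runs through C3, N1, N7, C8, another carbon and another nitrogen, and C3 carries the trifluoromethoxy group. C3 and C8 stand opposite each other in that ring, and N1 and N7 are neighbours. In `[CH:2]#[C:6]C(C)C`, C6 carries the isopropyl group and C2 carries the terminal hydrogen. The two alkyne carbons bridge the ring: C6 goes to C3 and C2 goes to C8. N1 and N7 leave the ring as `N#N`. The product `CC(C)[c:6]1[cH:2][cH:8]cn[c:3]1OC(F)(F)F` again has a six-membered ring. The trifluoromethoxy group stays on C3, the isopropyl group stays on C6, and C2 and C8 each keep their hydrogen.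

As drawn, from left to right, this step is a Diels-Alder reaction of a triazine or pyridazine with an alkyne in which dinitrogen leaves in the same kinetic step. From the saddle point the path followed at this level leads down to the aromatic ring and dinitrogen and passes the bicyclic adduct's geometry without stopping at a minimum.

The setting, unless another is named: electronic energy, B3LYP-D3(BJ)/def2-SVP, the gas phase, with a barrier measured from the complex of the two partners. Bond orders are Wiberg bond orders in the IAO basis.

Where does the transition state lie? The transition state lies at 17% of the stretch of the path in which the bonds change. How high does it stand? The calculation gives a 25.4 kcal/mol barrier at B3LYP-D3(BJ)/def2-SVP in the gas phase, in electronic energy, above the complex of the two partners. Beside it stands a 27.8 kcal/mol barrier at ωB97M-V/def2-TZVP//B3LYP-D3(BJ)/def2-SVP in the gas phase, in electronic energy, above the complex of the two partners. How far have the four bonds moved there? The four forming and breaking bonds have made 20% of their change in bond order at the transition state, on average: by that measure (under 40% early, over 60% late) it is early; where it lies on the way, in per cent of the stretch, is another measure. And which has come further at that point, C8-C2 or C3-N1? C8-C2 is further along than C3-N1 at the transition state.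

What do the four bonds look like once the saddle point is passed, with C3-C6 and C8-C2 on one side and C3-N1 and N7-C8 on the other? At 51% of the stretch of the path in which the bonds change, the electronic energy at B3LYP-D3(BJ)/def2-SVP in the gas phase is 15.5 kcal/mol below the complex of the two partners, with C3-C6 at 1.61 Å (bond order 0.92), C8-C2 at 1.53 Å (0.99), C3-N1 at 1.53 Å (0.88), N7-C8 at 1.55 Å (0.89).

Do the bonds change together or one after the other? Along the path C3-N1 lags behind C8-C2, and along the path N7-C8 lags behind C3-C6. And the two bonds that break, C3-N1 and N7-C8? Along the path N7-C8 and C3-N1 change together. Where on the stretch is each bond half changed? C8-C2 is half changed at 27% of the stretch of the path in which the bonds change, and C3-C6 is half changed at 35% of that stretch. For the two that break, C3-N1 is half changed at 69% of that stretch, and N7-C8 is half changed at 68% of that stretch. The path runs in two stages through a single transition state, with no minimum between them.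

Then turn to N1 and N7, the two atoms that leave, and to their bonds C3-N1 and N7-C8. At 99% of the stretch of the path in which the bonds change, the electronic energy at B3LYP-D3(BJ)/def2-SVP in the gas phase is 60.3 kcal/mol below the complex of the two partners, with C3-C6 at 1.41 Å (bond order 1.26), C8-C2 at 1.41 Å (1.37), C3-N1 at 2.19 Å (0.11), N7-C8 at 2.27 Å (0.10).

The path goes on beyond the point at 99% of that stretch: the energy there is still 37.0 kcal/mol above the minimum at the product end of the path. The step has a -97.3 kcal/mol reaction energy at B3LYP-D3(BJ)/def2-SVP in the gas phase, in electronic energy, between the minima at the two ends of the path.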